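`C/[C:2](O[C:9](=O)[CH:5]=O)=[CH:1]/O`

The ring of reacting atoms at the saddle point has four members, C2, C1, C5 and C9, and it belongs to this reaction: `C/[C:2](O[C:9](=O)[CH:5]=O)=[CH:1]/O>>C[C:2]1([CH:1](O)[CH:5]=O)O[C:9]1=O`.

Two carbon-carbon bonds form, a carbon-carbon bond breaks and a carbon-carbon double bond becomes a single bond: this pattern the step shares with the other members of its class, steps that start from one molecule, all from a public data set, all recomputed at one level.

For the class it counts which bonds change and which of them share an atom, nothing else in the molecule; no member has more than 10 non-hydrogen atoms.

What is the starting molecule? It is one open-chain ester, and the ester oxygen links C2 to C9. C2 carries a methyl group and a double bond to C1, and C1 carries a hydroxyl group and one hydrogen. C9 is the ester carbonyl carbon, with its doubly bonded oxygen, and its remaining bond goes to C5. C5 is an aldehyde carbon, with one hydrogen and its own doubly bonded oxygen.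

Which bonds change between these atoms? C9-C5 breaks. C9-C2 forms, and C5-C1 forms. C2-C1 drops to a single bond.

What is new in the product? It holds a three-membered ring of C2, the ester oxygen and C9, with the doubly bonded oxygen on C9 and the methyl group on C2. The side chain on C2 is C1, which now bears the hydroxyl group, one hydrogen and C5, the aldehyde carbon.

Measured from the minimum at the reactant end of the path, the two barriers share one level, B3LYP-D3(BJ)/def2-SVP in the gas phase, which also gave geometries and harmonic frequencies; in this class one molecule passes through the saddle point.

The energy that vibrations keep at absolute zero, the zero-point energy, differs between starting point and saddle point: that difference is added to the electronic barrier.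

-2.7 kcal/mol: that is the correction of this step, whose barrier is 85.6 kcal/mol in electronic energy and 82.9 kcal/mol with zero-point energy.

257 of this class's steps give a median correction of -2.0 kcal/mol; their middle four fifths span -3.1 kcal/mol to -1.3 kcal/mol; the step told here lies inside that range.

The rule to carry over: electronic barrier less 2.0 kcal/mol gives the barrier with zero-point energy, within 1.1 kcal/mol for at least four in five counted steps.

Here: 83.6 kcal/mol with the median correction, 82.9 kcal/mol by the calculation: 0.7 kcal/mol apart, inside the margin.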